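`C=[C:1](O)[O:9]/[N:5]=C/N`

Which bonds have to be made and broken? Find C1-N5 and C1-O9 in the reaction as drawn: `C=[C:1](O)[O:9]/[N:5]=C/N>>C=[C:1](O)/[N+:5](=C\N)[O-:9]`. A class here gathers steps in which the same bonds change; in this step a carbon-nitrogen bond forms and a carbon-oxygen bond breaks; its fellow members are steps that start from one molecule, from two public data sets, recomputed here. The sorting looks at the changing bonds and at which of them share an atom, at nothing beyond in the molecule; the members hold up to 10 non-hydrogen atoms.

What is the reactant? It is a small open-chain molecule with seven non-hydrogen atoms. C1 is one carbon of a carbon-carbon double bond, and the other carbon of that bond is a terminal methylene group. Besides that double bond, C1 bears a hydroxyl group and O9. What lies beyond O9? O9 is the link between C1 and N5, and N5 is joined by a double bond to a carbon that carries an amino group and one hydrogen. You can see that C1 and N5 begin as neighbours of the same atom, O9. And the formal charges? The reactant as drawn has none.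

Now turn to the product. What does C1 bear there? It has N5 in place of O9. N5 now has three partners, C1, O9 and the carbon of its double bond, and it bears a formal positive charge. O9 is bound to N5 alone and bears a formal negative charge.

Both barriers count from the minimum at the reactant end of the path, at B3LYP-D3(BJ)/def2-SVP in the gas phase, with geometries and harmonic frequencies of that level; in this class one molecule passes through the saddle point. The energy that vibrations keep at absolute zero, the zero-point energy, differs between starting point and saddle point: that difference is added to the electronic barrier. In electronic energy the barrier is 63.4 kcal/mol, with zero-point energy 61.2 kcal/mol: this step's correction comes to -2.2 kcal/mol. In the 111 steps counted for this class the median correction is -1.9 kcal/mol, four in five from -2.2 kcal/mol to -1.4 kcal/mol; this step's correction lies at the lower end of that range. With 1.9 kcal/mol taken off, the electronic barrier met the barrier with zero-point energy within 0.5 kcal/mol in at least four of five counted steps; the same serves for a further step of the class. On this step the rule predicts 61.5 kcal/mol, the calculation finds 61.2 kcal/mol, 0.3 kcal/mol away, inside the margin.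

How often such an estimate holds was counted on some computed cases of the class; for further cases it may hold less often.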